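The reactant `[H]/N=[C:5]1\[CH:2]=[CH:3][CH:6]1O` is a ring of four carbon atoms. C5 carries an exocyclic imine nitrogen, C6 carries a hydroxyl group, and C2 and C3 are joined by the ring's double bond. C5 is bonded to C2 and to C6, and C6 is bonded to C3. The product `N=[C:5]=[CH:2]/[CH:3]=[CH:6]/O` is an open chain. In it the nitrogen, C5 and C2 make up a cumulated unit, and C3 and C6 are joined by a double bond whose far end still bears the hydroxyl group.

Comparison of the two drawings gives the bond changes. C6-C5 breaks, and this is the only bond that is lost. C6-C3 rises to a double bond. C3-C2 drops to a single bond. C5-C2 rises to a double bond. No new bond forms between atoms that were unconnected in the ring.

The forecaster reasoned that the ring would open in a single stretch-and-twist motion. It reasoned that the rotation of the two ring ends and the rehybridisation of the ring carbons would occur in the same motion, so that no intermediate should appear on the way. The forecaster thought that the oxygen lone pair on C6 would feed electron density into the cleaving bond as it lengthens. It reasoned that this donation, and the conjugated chain of the product, should bring the barrier below that of an unsubstituted ring of the same kind. The forecaster expected energy to be released on opening, and it argued that the transition state should therefore not be late. It also reasoned that the ring bond would have to be stretched and twisted a good way before the cumulated unit could develop, so that the transition state should not be early either.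

The path is now followed from the ring to the chain, and two conventions are needed. For the energies, the level is B3LYP-D3(BJ)/def2-SVP in the gas phase and the energies are given in electronic energy, unless something else is named; a barrier is counted from the minimum at the reactant end of the path. For the state of the bonds, bond orders are Wiberg bond orders in the IAO basis.

The bond to watch on the ascent is the one between the imine carbon and the hydroxyl-bearing carbon. 23% into the stretch of the path in which the bonds change, the electronic energy at B3LYP-D3(BJ)/def2-SVP in the gas phase stands at 12.6 kcal/mol above the minimum at the reactant end of the path; C6-C5 is 1.75 Å long (bond order 0.81). The next thing to locate is the top of the profile, and the calculation finds that the transition state lies at 61% of the stretch of the path in which the bonds change. Regarding this placement, the blind forecast that the transition state would be central holds: judged by how far the bond changes have come, the transition state is central.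

Beyond the top the same bond remains the one to look at. 75% into the stretch of the path in which the bonds change, the electronic energy at B3LYP-D3(BJ)/def2-SVP in the gas phase stands at 23.6 kcal/mol above the minimum at the reactant end of the path; C6-C5 is 2.22 Å long (bond order 0.26). On the course of the profile as a whole, the blind forecast that the path would run in one stage holds: the path has a single stage.

What remains is the height of the climb. The path itself yields a barrier in electronic energy above the minimum at the reactant end of the path at B3LYP-D3(BJ)/def2-SVP in the gas phase that comes to 27.0 kcal/mol. Single-point energies on the same geometries lead to a barrier in electronic energy above the minimum at the reactant end of the path at ωB97M-V/def2-TZVP//B3LYP-D3(BJ)/def2-SVP in the gas phase that comes to 31.1 kcal/mol. The blind forecast of 30.0 kcal/mol for the barrier in electronic energy above the minimum at the reactant end of the path at B3LYP-D3(BJ)/def2-SVP in the gas phase was 3.0 kcal/mol too high.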